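In `CC(C)(C)OC(=O)[CH:8]=[N+:7]=[N-:5]` the carbon C8 bears one hydrogen and the carbonyl carbon of a tert-butyl ester group. C8 is doubly bonded to N7, and N7 is doubly bonded to the terminal nitrogen N5. N7 carries a formal positive charge and N5 a formal negative charge. In `Br[C:1]#[CH:2]` the alkyne carbon C1 bears bromine, its neighbour C2 bears one hydrogen, and a triple bond joins the two carbons. The ester group therefore stands directly on one end of the three-atom chain, and the bromine stands directly on one end of the two-atom partner. The reaction as drawn is `CC(C)(C)OC(=O)[CH:8]=[N+:7]=[N-:5].Br[C:1]#[CH:2]>>CC(C)(C)OC(=O)[C@@H:8]1[N:7]=[N:5][C:1](Br)=[CH:2]1`. Setting the two sides against each other gives the bond changes. The product holds a ring of five atoms, which runs C8, N7, N5, C1, C2 and back to C8. Two bonds are new, C8-C2 and N5-C1, and both form in the same step. C8-N7 drops to a single bond, and C2-C1 drops to a double bond. N7-N5 is drawn double on both sides, and neither nitrogen carries a formal charge in the product. The way round in which the partners join can also be read from the drawing: C8 bonds to the carbon that bears hydrogen, and N5 bonds to the carbon that bears bromine. C8 and C1 are thus both neighbours of C2, and the bromine ends up on a ring carbon next to N5. C8 now has single bonds to four different neighbours, namely hydrogen, the ester carbon, N7 and C2, so it is a stereocentre. At the saddle point the reacting atoms form a ring of five atoms, and the ester carbonyl group is s-trans to the reacting C8-N7 double bond. Each number in a solvent rests on single points at the gas-phase geometries, in electronic energy at B3LYP-D3(BJ)/def2-SVP, and is set against the gas phase; the barrier is counted from the complex of the two partners; up to 0.5 kcal/mol counts as about the same. The calculation gives a barrier of 20.3 kcal/mol in the gas phase for this cycloaddition. In the conductor-like model acetonitrile raises the barrier by 0.5 kcal/mol and toluene raises it by 0.3 kcal/mol: both count as about the same as in the gas phase. In SMD acetonitrile lowers the barrier by 0.5 kcal/mol and toluene lowers it by 0.5 kcal/mol: both count as about the same as in the gas phase. For acetonitrile SMD leaves the barrier 1.0 kcal/mol below the conductor-like model's, the larger of the two gaps between the models. By charge is meant the IAO charge. The labelled atoms are C8, N7, N5, C1 and C2 as drawn: C8-C2 and N5-C1 form at them, C8-N7 drops to a single bond, and C2-C1 drops to a double bond. At the transition state the labelled atoms bear 0.18 e less charge, signs aside, than at the reactant end of the path. In every 100 steps computed alike whose labelled atoms bear over 0.10 e less charge, signs aside, at the transition state, acetonitrile in the conductor-like model lowers the barrier in 31, raises it in 33 and leaves it about the same in 36: this step belongs to the 36 with about the same barrier; in SMD acetonitrile leaves this step's barrier about the same.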